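Read the drawing from the groups at the reacting atoms: `O=[C:9]=[C:4](C1OCCO1)/[CH:5]=[CH:7]\[CH:3]=[CH2:6]>>O=[C:9]1[CH2:6][CH:3]=[CH:7][CH:5]=[C:4]1C1OCCO1`. C9 is the central atom of the ketene and bears the oxygen. Its neighbour C4 bears a cyclic acetal group, attached through the acetal carbon that lies between the two ring oxygens. At the far end of the chain, C6 is a methylene end with two hydrogens. The step drawn here, read from left to right, is a six-electron ring closure of a dienylketene to a cyclohexa-2,4-dienone.

The reactant is one open-chain molecule: a ketene whose carbon chain carries two further carbon-carbon double bonds in a row, with the acetal as its one substituent. The acetal is a five-membered ring of three carbons and two oxygens. The product is a six-membered carbon ring holding a ketone and two carbon-carbon double bonds. Reactant and product are isomers, with the same atoms on both sides. The new bond is C9-C6, which joins the ketene carbon to the methylene end and closes the ring. No connection between two atoms is lost outright. Along the chain the drawn bonds change in turn: C9-C4 drops to a single bond, C4-C5 rises to a double bond, C5-C7, drawn cis in the reactant, drops to a single bond, C7-C3 rises to a double bond, and C3-C6 drops to a single bond.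

In this class one molecule becomes another; everything here is at B3LYP-D3(BJ)/def2-SVP in the gas phase, the geometries and harmonic frequencies too; the two reaction energies told here are taken between the reactant and the product, each at its lowest located minimum, as the product side's energy less the reactant side's; each species counts as an ideal gas at 1 atm, 298.15 K. This step has an electronic reaction energy of -26.6 kcal/mol; in free energy it stands at -22.9 kcal/mol: a correction of +3.7 kcal/mol. Of this correction +0.8 kcal/mol is zero-point energy and thermal enthalpy and +2.9 kcal/mol the entropy term. Leaving the class aside and counting all 14,077 computed steps in which one molecule becomes another, none larger than 26 non-hydrogen atoms, the correction has a median of 0.0 kcal/mol, and four in five lie between -1.7 kcal/mol and +2.8 kcal/mol; a step of an unknown class can go by its electronic reaction energy alone, give or take 2.8 kcal/mol. For the 127 steps counted in this class alone the correction has a median of +3.4 kcal/mol and spans +2.6 kcal/mol to +4.3 kcal/mol in four cases of five; this step lies inside that range. On a further step of the class the estimate of the reaction energy in free energy is its electronic reaction energy plus 3.4 kcal/mol, give or take 0.9 kcal/mol, as far as that range reaches from the median; neither margin says how accurate a reaction energy is at this level: each measures the spread of the correction. This step by the coarser rule: -26.6 kcal/mol unchanged, against -22.9 kcal/mol from the calculation, a gap of 3.7 kcal/mol, outside that rule's margin of 2.8 kcal/mol. By the class's rule the estimate is -26.6 kcal/mol plus 3.4 kcal/mol, or -23.2 kcal/mol: a gap of 0.3 kcal/mol to the computed -22.9 kcal/mol, inside that rule's margin of 0.9 kcal/mol; on this step the class's rule is the closer of the two.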